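`FC(F)[CH2:6][OH:8].C[C:5](C)=[N:7]c1c(F)c(F)c(F)c(F)c1F`

Two bonds have to be made, H6-C5 and H8-N7, and two have to be broken, H6-C6 and O8-H8, in the step drawn as `FC(F)[CH2:6][OH:8].C[C:5](C)=[N:7]c1c(F)c(F)c(F)c(F)c1F>>FC(F)[CH:6]=[O:8].C[CH:5](C)[NH:7]c1c(F)c(F)c(F)c(F)c1F`. As drawn, from left to right, this step is an uncatalysed transfer of two hydrogens from an alcohol to an imine.

On the left stand two molecules. In the alcohol, C6 carries H6 and the oxygen O8, and O8 carries H8; the other neighbour of C6 besides its hydrogens and O8 is a carbon with two fluorine atoms. In the imine, C5 carries two methyl groups and is double-bonded to N7, and N7 carries a six-membered carbon ring with five fluorine atoms on it. H8 and H6 both travel from the alcohol to the imine. C6 and O8 are neighbours, and so are C5 and N7. As drawn, C6-O8 rises to a double bond and C5-N7 drops to a single bond. Nothing is drawn to change at the fluorine atoms, the methyl groups or the ring.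

Unless something else is named, an energy here is an electronic energy at B3LYP-D3(BJ)/def2-SVP in the gas phase and a barrier is counted from the complex of the two partners. By bond order is meant the Wiberg bond order in the IAO basis, by charge the IAO charge.

The atoms to watch along the path are H8 and H6: 25% into the stretch of the path in which the bonds change, the electronic energy at B3LYP-D3(BJ)/def2-SVP in the gas phase stands at 27.4 kcal/mol above the complex of the two partners; H6-C5 is 1.66 Å long (bond order 0.14), H8-N7 is 1.37 Å long (0.33), H6-C6 is 1.14 Å long (0.78), O8-H8 is 1.14 Å long (0.55).

Where does the transition state lie in this stretch? The transition state lies at 39% of the stretch of the path in which the bonds change.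

How far have the bond changes come there? Judged by how far the bond changes have come at the transition state, 54% on average (under 40% early, over 60% late), the transition state is central; the per cent of the stretch says where it lies on the way, which is another measure.

How high is the barrier for this step? In the calculation the step has a barrier that comes to 35.0 kcal/mol above the complex of the two partners, in electronic energy at B3LYP-D3(BJ)/def2-SVP in the gas phase. Beside it stands a barrier that comes to 42.6 kcal/mol above the complex of the two partners, in electronic energy at ωB97M-V/def2-TZVP//B3LYP-D3(BJ)/def2-SVP in the gas phase.

H8 moves from O8 to N7. Do O8-H8 and H8-N7 change together or one after the other? Along the path H8-N7 and O8-H8 change together. How far into the stretch does each reach the midpoint of its change? O8-H8 has made half of its change by 31% of the stretch of the path in which the bonds change, and H8-N7 has made half of its change by 31% of that stretch. Do the two stand level at the transition state? O8-H8 and H8-N7 are about equally far along at the transition state.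

H6 moves from C6 to C5. How do H6-C6 and H6-C5 stand at the transition state? At the transition state, H6-C6 and H6-C5 are about equally far along. At what point of the stretch do they reach the midpoint of their change? H6-C6 has made half of its change by 45% of the stretch of the path in which the bonds change, and H6-C5 has made half of its change by 46% of that stretch.

How do the bonds at H8 stand against those at H6 at the transition state? At the transition state, O8-H8 is further along than H6-C6, and H8-N7 is further along than H6-C5 at the transition state.

Look again at C5 and N7, the atoms that take up H6 and H8: 75% into the stretch of the path in which the bonds change, the electronic energy at B3LYP-D3(BJ)/def2-SVP in the gas phase stands at 22.9 kcal/mol above the complex of the two partners; H6-C5 is 1.13 Å long (bond order 0.79), H8-N7 is 1.02 Å long (0.83), H6-C6 is 1.68 Å long (0.12), O8-H8 is 1.79 Å long (0.06).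

At 75% of that stretch the path is not yet at its end: the energy there lies 15.2 kcal/mol above the minimum at the product end of the path. The calculation gives a reaction energy of 7.7 kcal/mol between the minima at the two ends of the path, in electronic energy at B3LYP-D3(BJ)/def2-SVP in the gas phase.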